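As drawn in `C[C:4]1=[C:3](C(F)(F)F)[C@@:11]2(Cl)[C:5](=O)[O:9][C@@H:6]1[CH:8]=[CH:10]2>>O=[C:5]=[O:9].C[c:4]1[cH:6][cH:8][cH:10][c:11](Cl)[c:3]1C(F)(F)F`, C11 carries a chlorine atom and its neighbour C3 a trifluoromethyl group, while C4, the neighbour of C6, carries a methyl group and C6 itself a hydrogen. The other two ring neighbours of these atoms, C10 beside C11 and C8 beside C6, each carry a hydrogen. The reactant is one neutral molecule in which C11 and C6 are joined by three links. One link runs through C3 and C4, which share a double bond, and a second runs through C10 and C8, which also share a double bond. The third is an ester link: the carbonyl carbon C5 stands on C11, and the ester oxygen O9 stands on C6. The two products are carbon dioxide and a substituted benzene. In the reaction, C11-C5 breaks and C6-O9 breaks, which releases C5 with O9 and the carbonyl oxygen as carbon dioxide, where O9-C5 rises to a double bond. The six carbons left behind, C3, C4, C6, C8, C10 and C11, now make up a benzene ring, with chlorine on C11 and hydrogen on C6 as the one group that each of these two atoms bears outside the ring.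

For this reaction's class there is a card (a summary in numbers, counted over reactions of one class), made from 47 reactions that we computed ourselves; as drawn, each is a retro-Diels-Alder loss of carbon dioxide from the bicyclic adduct of a 2-pyrone and an alkyne; all of them start from the adduct of 2-pyrone, or a 2-pyrone with one group at position 3, 4, 5 or 6, and a disubstituted alkyne; each holds 11 to 15 non-hydrogen atoms in all. The setting: electronic energy, ωB97M-V/def2-TZVP//B3LYP-D3(BJ)/def2-SVP, the gas phase; a barrier is measured from the minimum at the reactant end of the path. The card's barriers: median 19.2 kcal/mol; eight in ten from 16.9 kcal/mol to 21.3 kcal/mol. The card checks itself: one member is left out and estimated by the median of the rest, and so each in turn; the mean miss is 1.9 kcal/mol, and 68% of the members are met within two kcal/mol. The card's estimate for this reaction, made without it, comes to 19.2 kcal/mol. 21.4 kcal/mol is the barrier from this reaction's own calculation. Held against the range that eight in ten of the card's barriers fill, this barrier lies at its upper edge, within 0.1 kcal/mol of that end. At 2.2 kcal/mol too low, the estimate's miss is about as large as the card's mean error of 1.9 kcal/mol. At the saddle point, C11-C5: between 1.67 Å and 1.81 Å in eight of ten of the card's reactions, 1.73 Å by the card's estimate, 1.84 Å in the calculation; C6-O9: between 1.88 Å and 1.96 Å in eight of ten of the card's reactions, 1.93 Å by the card's estimate, 1.87 Å in the calculation.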